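`[CH2:4]=[S+:8][O-:6].CC(C)C(=O)[CH:3]=[CH2:5]`

Two bonds have to be made, C4-C5 and O6-C3: where do they stand in the reaction as drawn, `[CH2:4]=[S+:8][O-:6].CC(C)C(=O)[CH:3]=[CH2:5]>>CC(C)C(=O)[C@H:3]1[O:6][S:8][CH2:4][CH2:5]1`? The step drawn here, read from left to right, is a 1,3-dipolar cycloaddition of a sulfine (a thiocarbonyl oxide) to an alkene.

Start with the sulfine, `[CH2:4]=[S+:8][O-:6]`. What does it bring? You see a chain of three atoms: C4, a methylene carbon, is joined by a double bond to S8, which carries the formal positive charge, and O6 on S8 carries the formal negative charge. C4 and O6, the two ends of that chain, are the atoms that take up new bonds.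

Now look at the other partner, `[CH2:5]=[CH:3]C(=O)C(C)C`, a vinyl ketone. C5 is its terminal methylene carbon. C3 is the other alkene carbon: it has one hydrogen and is attached directly to the carbonyl carbon, which also bears an isopropyl group.

Which end goes to which? The labels tell you: C4 pairs with C5, methylene carbon to methylene carbon, and O6 pairs with C3, the carbon that holds the carbonyl group. And the drawn double bonds? C4-S8 drops to a single bond, and C5-C3 drops to a single bond. The S8-O6 bond is drawn single on both sides.

The transition state is exo, with the ketone's carbonyl group s-cis to the reacting C5-C3 double bond, and there the reacting atoms form a ring of five atoms.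

The product, `CC(C)C(=O)[C@@H:3]1[CH2:5][CH2:4][S:8][O:6]1`, has a new five-membered ring and no formal charges. S8 bears single bonds to O6 and C4, and C3 is a stereocentre bearing hydrogen, O6, C5 and the carbonyl group.

Counted from the separated molecules: electronic energies, gas phase, geometries from B3LYP-D3(BJ)/def2-SVP throughout. The barrier of this step: 13.0 kcal/mol at M06-2X/def2-TZVP; 14.0 kcal/mol at ωB97M-V/def2-TZVP; the move, +1.0 kcal/mol. In its class, 423 steps computed alike, the same change comes to +0.3 kcal/mol in the median and to between -0.3 kcal/mol and +0.8 kcal/mol in eight of ten: this step lies over the upper end of that span. A small median move, +0.3 kcal/mol: on a next step of this class computed alike allow for 0.6 kcal/mol around the barrier at M06-2X/def2-TZVP with the median added: so near the sum came to the barrier at ωB97M-V/def2-TZVP in eight of ten or more of these steps. Tried on this step: 13.3 kcal/mol expected, 14.0 kcal/mol found at ωB97M-V/def2-TZVP: off by 0.7 kcal/mol, outside the allowance.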